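Question: how high is the barrier for the addition of `[CH3:6][N:1]=O` across the carbonyl group of `C[CH:9]=[O:8]` to give `CC(C)ON=O`, and what does the transition state look like?

The forecaster could see the drawn structures, the list of bonds that change, the level of theory and the medium. It could see no energy, no length and no bond order from the calculation. What the structures show is this. Partner A is `[CH3:6][N:1]=O`, which bears N1 and C6, and partner B is `C[CH:9]=[O:8]`, which bears O8 and C9. The methyl carbon C6 leaves N1 and is taken over by the carbonyl carbon, so C6-N1 breaks and C9-C6 forms. The carbonyl oxygen attaches itself to the nitroso nitrogen, so O8-N1 forms, and C9-O8 drops to a single bond. The four reacting atoms C6, N1, O8 and C9 close a ring of four atoms at the transition state, and the product is a nitrite ester with an isopropyl group on oxygen.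

From this the forecaster reasoned toward the barrier. It reasoned that a methyl group passed on inside so small a ring could not bond well to two partners at once. It thought that a suprafacial addition of this kind would get no help from orbital symmetry. The polarity of the partners was expected to help only slightly, since the methyl group carries no substituent that would stabilise a carbanion-like or carbocation-like transfer. The forecaster judged the trade of bonds to be roughly thermoneutral, so that no driving force would ease the climb. The barrier was therefore expected to be very high.

On the geometry, the forecaster pictured the methyl carbon close to midway between the nitrogen that it leaves and the carbon that it joins. The stretched bond to nitrogen was expected to be somewhat shorter than the new bond to carbon, since the forecaster thought of carbon-carbon bonds as longer than carbon-nitrogen bonds. With near-thermoneutral energetics and a migrating group bonded alike to both sides, the forecaster concluded that the transition state would be central.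

Now the calculation, beginning with the geometry of the saddle point. In partner A the optimised structure has C6-N1 measuring 1.47 Å at the reactant end of the path. The same bond at the saddle point appears as C6-N1 measuring 2.16 Å at the transition state. On this breaking bond, the forecast of 2.05 Å for C6-N1 is 0.11 Å shorter than the calculated value and counts as a hit. The new carbon-carbon contact comes next, with C9-C6 measuring 2.15 Å, on the way to C9-C6 measuring 1.53 Å at the product end of the path. The blind forecast of 2.15 Å for C9-C6 at the transition state is exactly the calculated value and counts as a hit. The remaining new bond of the ring is found as O8-N1 measuring 1.91 Å.

For the energies a convention is needed: what follows is electronic energy at ωB97M-V/def2-TZVP on geometries from B3LYP-D3(BJ)/def2-SVP in the gas phase wherever nothing else is named, with each barrier counted from the complex of the two partners. The cost can be looked at partner by partner, and there the 41.6 kcal/mol of electronic energy to distort partner A, the 12.5 kcal/mol of electronic energy to distort partner B and the electronic interaction energy of -7.8 kcal/mol between them add up to the barrier of 46.3 kcal/mol in electronic energy above the separated molecules at B3LYP-D3(BJ)/def2-SVP in the gas phase. Counted from the complex, the climb comes out as a barrier of 57.9 kcal/mol in electronic energy above the complex of the two partners at ωB97M-V/def2-TZVP//B3LYP-D3(BJ)/def2-SVP in the gas phase. As to the height, the blind forecast of 58.0 kcal/mol for the barrier in electronic energy above the complex of the two partners at ωB97M-V/def2-TZVP//B3LYP-D3(BJ)/def2-SVP in the gas phase lies 0.1 kcal/mol over the calculated value and counts as a hit. Across the whole step the computed path has a reaction energy in electronic energy between the minima at the two ends of the path at ωB97M-V/def2-TZVP//B3LYP-D3(BJ)/def2-SVP in the gas phase that comes to -6.2 kcal/mol. At this level and between these minima, the step is more downhill than the roughly thermoneutral trade that the forecaster expected.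

The last question is how far the bonds have come at the saddle point. For this, the charges are IAO charges and the bond orders are of Wiberg's kind, in the IAO basis, at B3LYP-D3(BJ)/def2-SVP. In the methyl transfer, C6-N1 stands at 61% of its change in bond order at the transition state, while C9-C6 stands at 40% of its change in bond order. For the bond between oxygen and nitrogen, O8-N1 stands at 34% of its change in bond order. Over the ring, the three forming and breaking bonds have made 45% of their change in bond order on average. Regarding the place of the saddle point along the path, the blind forecast that the transition state would be central holds: the transition state is central.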